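Look at the drawings first, before any number. The diene `[CH2:4]=[CH:9][C:7](=[CH2:3])Cl` is the same in both reactions, with its chlorine on C7, right beside the methylene end C3. Its partner is `[CH2:8]=[C:5](SC)C(=O)OC` in the methylthio member and `[CH2:8]=[C:5](F)C(=O)OC` in the fluoro member. What do the two partners share? Each has an ester group on C5 and a methylene end, C8, at the other end of the double bond. And what differs? Only the second group on C5: a methylthio group in one, a fluorine in the other. Now see where that group stands relative to the reacting atoms. C4-C8 forms and C3-C5 forms, closing a six-membered ring, and the changed group sits directly on C5, an atom of a new bond.

What would you expect from the structures alone? The forecaster reasoned that fluorine would leave the dienophile electron-poor and would welcome the change of C5 from planar to tetrahedral. It thought a methylthio group should feed lone-pair density into the double bond and should obstruct the approach of C3 to C5. The forecaster allowed that sulfur might stabilise radical character at C5, but it judged that the donation and the size of the group would outweigh this. The forecaster expected the fluoro member to have the lower barrier, and it guessed a size for the gap.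

Unless something else is named, an energy here is an electronic energy at ωB97M-V/def2-TZVP on geometries from B3LYP-D3(BJ)/def2-SVP in the gas phase, and a barrier is counted from the separated molecules. On the direction: the blind forecast that the fluoro member would have the lower barrier holds: the barrier in electronic energy above the separated molecules at ωB97M-V/def2-TZVP//B3LYP-D3(BJ)/def2-SVP in the gas phase for the fluoro member, 19.1 kcal/mol, is lower than that for the methylthio member, 20.3 kcal/mol. The blind forecast of 1.5 kcal/mol for the gap by which the fluoro member would lie below the other, both barriers taken in electronic energy above the separated molecules at ωB97M-V/def2-TZVP//B3LYP-D3(BJ)/def2-SVP in the gas phase, came out 0.3 kcal/mol too large, which counts as a hit. In the calculation, the barrier in electronic energy above the separated molecules at ωB97M-V/def2-TZVP//B3LYP-D3(BJ)/def2-SVP in the gas phase of the methylthio member lies 1.2 kcal/mol above that of the fluoro member. Beside that stands a second pair of barriers: the barrier in electronic energy above the separated molecules at B3LYP-D3(BJ)/def2-SVP in the gas phase for the fluoro member, 11.5 kcal/mol, and that for the methylthio member, 11.8 kcal/mol, are about the same.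

Now go to the transition states of the two members, where the reacting atoms form a ring of six atoms, endo in each case and with the ester carbonyl group s-cis to the reacting double bond beside it. Which bond do you ask about next? Take C3-C5, the one that reaches the atom with the changed group. C3-C5 at the transition state of the methylthio member, 2.66 Å, is longer than that bond at the transition state of the fluoro member, 2.41 Å. Then the other new bond: C4-C8 at the transition state of the fluoro member, 2.11 Å, is longer than that bond at the transition state of the methylthio member, 1.98 Å.

Lengths are one measure, and bond orders are another. Bond orders are Wiberg bond orders in the IAO basis, at B3LYP-D3(BJ)/def2-SVP. For the bond at C5, the share of its change in bond order that C3-C5 has made at the transition state of the fluoro member, 26%, is larger than that at the transition state of the methylthio member, 20%. Turning to the bond at C8, the share of its change in bond order that C4-C8 has made at the transition state of the methylthio member, 52%, is larger than that at the transition state of the fluoro member, 43%. Within the methylthio member, at the transition state of the methylthio member, C4-C8 is further along than C3-C5. As for the place on the path, the transition state is early in both members.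

Where does each reaction end? The reaction energy in electronic energy between the separate, relaxed molecules of the two sides at ωB97M-V/def2-TZVP//B3LYP-D3(BJ)/def2-SVP in the gas phase for the methylthio member, -47.8 kcal/mol, is higher than that for the fluoro member, -50.3 kcal/mol.

And the C3-C5 distance at the transition state, does it go with the barrier?

In this pair the lower barrier in electronic energy above the separated molecules at ωB97M-V/def2-TZVP//B3LYP-D3(BJ)/def2-SVP in the gas phase goes with the shorter C3-C5 distance at the transition state.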